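`C1COC([C@H:8]([O:3][CH:9]=[CH2:6])[CH:7]=[CH2:2])O1>>C1COC(/[CH:8]=[CH:7]\[CH2:2][CH2:6][CH:9]=[O:3])O1`

On the way to the transition state, is it the ether oxygen between the vinyl group and the allylic carbon whose charge changes most?

As drawn, the reactant `C1COC([C@H:8]([O:3][CH:9]=[CH2:6])[CH:7]=[CH2:2])O1` is an allyl vinyl ether that carries a dioxolane ring of five atoms on its allylic carbon. The product `C1COC(/[CH:8]=[CH:7]\[CH2:2][CH2:6][CH:9]=[O:3])O1` is an aldehyde with an alkene next to that same dioxolane ring. C6-C2 forms and O3-C8 breaks.

Atom by atom, the IAO charge, at B3LYP-D3(BJ)/def2-SVP, in e at the reactant end of the path, then at the transition state, then at the product end: C6 -0.39, -0.33, -0.27; C9 0.06, 0.15, 0.27; O3 -0.34, -0.44, -0.38; C8 0.06, -0.02, -0.16; C7 -0.14, -0.18, -0.14; C2 -0.28, -0.21, -0.24.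

O3 is the ether oxygen of the reactant and the carbonyl oxygen of the aldehyde, and among the labelled atoms O3 has become more negative by 0.10 e on the way to the transition state, more than any other.

Of the whole shift in charge on the labelled atoms about half lies before the transition state.

The Wiberg bond orders (IAO basis, at B3LYP-D3(BJ)/def2-SVP) of the bonds that change, again at the reactant end of the path, the transition state and the product end: C6-C2 0.00, 0.29, 0.98; O3-C8 0.92, 0.36, 0.00; C9-O3 1.06, 1.41, 1.93; C8-C7 1.01, 1.39, 1.93; C6-C9 1.87, 1.52, 1.00; C7-C2 1.97, 1.54, 1.02.

O3-C8 joins the ether oxygen to the carbon that bears the dioxolane ring, and C6-C2 joins the two terminal methylene carbons of the vinyl and allyl groups. In the computed bond orders, at the transition state O3-C8, which breaks, has gone through 61% of its change in bond order, the most among the bonds that form or break, and C6-C2, which forms, through 30%, the least.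

A synchronicity of 1 would mean that the bonds that form or break (C6-C2 and O3-C8) have all gone through the same share of their change in bond order at the transition state; it is 0.66, and the bonds that only change their order are not counted in it.

Reactant end of the path, transition state, product end: in that order, the sum of the Wiberg orders of the changing bonds that end at one atom: O3 (O3-C8 and C9-O3): 1.98, 1.77, 1.93, the transition state's the lowest of the three.

The reacting atoms form a ring of six atoms at the transition state, in a boat shape, with O3 as its only oxygen. For this passage from the vinyl ether to the aldehyde the calculation gives a 36.6 kcal/mol barrier in electronic energy above the reactant at its lowest located minimum at ωB97M-V/def2-TZVP//B3LYP-D3(BJ)/def2-SVP in the gas phase.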